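I start from the drawing: `CC[C:6]#[N+:3][O-:7].C[N:8](C)/[CH:5]=[CH:1]/C=O>>CC[C:6]1=[N:3][O:7][C@@H:1](C=O)[C@@H:5]1[N:8](C)C`. On the left sits a nitrile oxide, `CC[C:6]#[N+:3][O-:7]`. It has an ethyl group on C6, and C6 is tied by a triple bond to N3, which carries a plus charge and holds O7, which carries a minus charge. That makes a chain of three atoms, C6, N3 and O7, with a carbon at one end and an oxygen at the other.

The other partner, `C[N:8](C)/[CH:5]=[CH:1]/C=O`, is an alkene with a different group on each carbon. C5 carries the dimethylamino group through N8, and C1 carries the formyl group, the aldehyde. Each of these two carbons also keeps one hydrogen. The drawing has the two groups trans across the C5-C1 double bond.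

Now the product, `CC[C:6]1=[N:3][O:7][C@@H:1](C=O)[C@@H:5]1[N:8](C)C`. Reading round its ring, I go from C6 to N3, on to O7, then C1, then C5, and back to C6. That is a ring of five atoms. The ethyl group stays on C6, the formyl group stays on C1, and the dimethylamino group stays on C5. So the carbon end of the chain has joined the carbon with the amine on it, and the oxygen end has joined the carbon with the aldehyde on it. The plus and minus marks on N3 and O7 are absent from the product, which is drawn neutral. C1 and C5 are drawn as stereocentres there. The aldehyde and the ethyl group come through untouched as drawn. How high is the barrier to closing this ring?

Energies are electronic, at B3LYP-D3(BJ)/def2-SVP; the barrier is counted from the complex of the two partners; each number in a solvent rests on single points at the gas-phase geometries and is set against the gas phase; 0.5 kcal/mol or less counts as about the same. In the transition state the aldehyde's carbonyl group is s-cis to the C5-C1 double bond, and five of the six labelled atoms form a ring, with N8-C5 outside it as a bond that changes in its computed bond order, though it is drawn single in both reactant and product. The calculation finds a barrier of 28.5 kcal/mol in the gas phase for this step. In the conductor-like model acetonitrile lowers the barrier by 0.2 kcal/mol and toluene leaves it unchanged to the tenth of a kcal/mol: both count as about the same as in the gas phase. In SMD acetonitrile lowers the barrier by 0.2 kcal/mol and toluene raises it by 0.1 kcal/mol: both count as about the same as in the gas phase. The conductor-like model and SMD lie within 0.5 kcal/mol of each other in the barrier, for each solvent. The charges are IAO charges. The labelled atoms are C6, N3 and O7 of the nitrile oxide, C5 and C1 of the alkene, and N8 of the dimethylamino group; at them C6-C5 and O7-C1 form, C5-C1 drops to a single bond, and C6-N3 goes from triple to double as drawn. At the transition state the labelled atoms bear 0.20 e less charge, signs aside, than at the reactant end of the path. Take 100 steps computed alike whose labelled atoms bear over 0.10 e less charge, signs aside, at the transition state: acetonitrile in the conductor-like model lowers the barrier in 31 of them, leaves it about the same in 36 and raises it in 33; this step is among the 36 with about the same barrier; in SMD acetonitrile leaves this step's barrier about the same.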